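Picture the forecaster looking at `CN([C:3](C)=[O:4])[CH:5](N)[OH:6]` beside `CN([CH:3](C)[OH:4])[C:5](N)=[O:6]`, and ask what it thought first. The forecaster pictured a double hydrogen shift inside one molecule. You can read the bonds off the drawings yourself. H5 sits on C5 in the reactant and on C3 in the product: C5-H5 breaks and C3-H5 forms. H6 sits on O6 in the reactant and on O4 in the product: O6-H6 breaks and O4-H6 forms. C3-O4 drops to a single bond, and C5-O6 rises to a double bond.

How did the forecast go on from there? The forecaster reasoned that H5 would move with its electron pair, since it judged C5 to be pushed by its three heteroatom neighbours and C3 to be an electrophilic carbon. It thought that H6 would go over to O4 as that oxygen took on alkoxide character. The forecaster argued that the hard part should be geometric. It reasoned that only one atom separates C3 from C5, so the carbon-to-carbon shift would have to run in a cramped small ring with a bent arrangement at H5. The forecaster concluded that such a shift should cost a good deal even without charge separation, and that the accompanying proton shift could soften the charge build-up only. That was the reasoning for its barrier.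

And the look of the saddle point? The forecaster thought that the product should be somewhat better stabilised by delocalisation than the reactant. It inferred that a mild release of energy would put the transition state near the middle. It expected C5-H5 to be stretched accordingly, and it expected the proton shift to O4 to run somewhat ahead of the rest.

Now you turn to the calculation.

The RGD1 data set gives the saddle point and the energies: electronic energies at B3LYP-D3/TZVP in the gas phase, each side as the set optimised it. Ours, on the set's geometries, are the bond orders (Wiberg, IAO basis) and the IAO charges, at B3LYP-D3(BJ)/def2-SVP. The set assigned the saddle point to this reaction with a trained classifier, and it reports no path followed from it at a DFT level.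

What does the saddle point look like? The reacting atoms form a ring of six atoms there, and the calculation gives 1.38 Å for C3-H5 and 1.75 Å for O4-H6 and 1.55 Å for C5-H5 and 1.01 Å for O6-H6 at the transition state. Take the two bonds to H5 next. The calculation gives a C3-H5 bond order of 0.47 and a C5-H5 bond order of 0.34. On how far each has come: C3-H5 stands at 51% of its change in bond order, and C5-H5 stands at 63% of its change in bond order.

And the two bonds to H6? Here O4-H6 stands at 11% of its change in bond order, and O6-H6 stands at 12% of its change in bond order. Setting the two forming bonds side by side, at the transition state, O4-H6 is less advanced than C3-H5. For the two breaking bonds, at the transition state, C5-H5 is further along than O6-H6. So the forecast that the proton shift to O4 would run somewhat ahead of the rest does not hold. Over all four, the four forming and breaking bonds have made 34% of their change in bond order on average at the transition state, and the calculation gives a synchronicity of 0.55 at the transition state.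

Where does the charge sit? The calculation finds H5 with a charge of 0.00 e at the transition state, with H6 with a charge of 0.35 e.

How high is the climb? The calculation gives a barrier of 60.0 kcal/mol above the reactant. Between the two sides it gives a reaction energy of -6.7 kcal/mol. For the way back you get a reverse barrier above the product that comes to 66.7 kcal/mol.

Now go through the items one at a time. On the breaking bond at C5: the blind forecast of 1.40 Å for C5-H5 at the transition state was 0.15 Å too short, which counts as a hit. On the new bond at O4: the forecast of 1.25 Å for O4-H6 was 0.50 Å too short. On the position of the saddle point: the blind forecast that the transition state would be central does not hold: this is an early transition state. On the height: the blind forecast of 42.0 kcal/mol for the barrier was 18.0 kcal/mol too low.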